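What changes, bond by bond, when this nitrile sulfide meets chloroacetylene, and how high is the barrier of the step?

Good question. We start from the groups on the reacting atoms, and those can be read off the reaction as drawn: `COC(=O)Oc1cccc([C:6]#[N+:1][S-:3])c1.Cl[C:2]#[CH:8]>>COC(=O)Oc1cccc(-[c:6]2[n:1][s:3][c:2](Cl)[cH:8]2)c1`.

As drawn, from left to right, this step is a 1,3-dipolar cycloaddition of a nitrile sulfide to an alkyne.

Take the nitrile sulfide, `COC(=O)Oc1cccc([C:6]#[N+:1][S-:3])c1`, from its reacting end. Its chain of three atoms runs C6, N1, S3. C6 is joined to N1 by a triple bond, and its one further substituent is a benzene ring. N1 bears the formal positive charge and has only C6 and S3 as neighbours. S3 closes the chain, bears the formal negative charge and carries nothing else. On the benzene ring, meta to the carbon that holds C6, stands an oxygen with a methoxycarbonyl group on it, which makes this substituent a methyl carbonate.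

Now the partner, `[CH:8]#[C:2]Cl`. Its two carbons, C2 and C8, are joined by a triple bond. C2 bears the chlorine and C8 bears the hydrogen.

Next, the changes. Two bonds form, and none breaks. The new bond C6-C8 joins the carbon end of the chain to the hydrogen-bearing alkyne carbon. The new bond S3-C2 joins the sulfur end to the chlorine-bearing carbon. In a Kekulé drawing of the product, the triple bond C6-N1 drops to a double bond, and the triple bond C8-C2 drops to a double bond as well.

The product is `COC(=O)Oc1cccc(-[c:6]2[cH:8][c:2](Cl)[s:3][n:1]2)c1`. What is new in it is a five-membered ring of three carbons, one nitrogen and one sulfur, and the formal charges are gone. C6 now bears the aryl group, C2 bears the chlorine beside S3, and C8 keeps its hydrogen.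

In this class two molecules meet at the saddle point; level, geometries and harmonic frequencies: B3LYP-D3(BJ)/def2-SVP; ideal gases, 298.15 K, 1 atm each; barriers count from the separated molecules.

The Gibbs free energy of activation is the electronic barrier plus the changes in zero-point energy and thermal enthalpy, plus the entropy term, which is minus the temperature times the change in entropy.

In electronic energy 7.4 kcal/mol, in free energy 18.9 kcal/mol: this reaction's correction comes to +11.5 kcal/mol.

The entropy term alone comes to +11.5 kcal/mol: at the saddle point two molecules move as one unit, and free motion has turned into vibration.

337 reactions of the class are counted: their median correction is +12.0 kcal/mol, and four of five run from +10.6 kcal/mol to +13.8 kcal/mol; here it lies inside that range.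

For a further reaction of the class: its electronic barrier plus 12.0 kcal/mol, margin 1.8 kcal/mol: enough in at least four of five counted reactions.

This reaction's own sum, 19.4 kcal/mol, misses the computed 18.9 kcal/mol by 0.5 kcal/mol: inside the margin.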